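In `CC(=O)/[CH:1]=[CH:8]/[CH:2]=[CH2:6].C=C[CH:3]=[O:7]>>C=C[C@H:3]1[C@H:1](C(C)=O)[CH:8]=[CH:2][CH2:6][O:7]1`, the bonds to be made are C1-C3 and C6-O7. As drawn, from left to right, this step is a hetero-Diels-Alder reaction of a diene with a heterodienophile.

Which two molecules stand on the left? The diene is `[CH2:6]=[CH:2]/[CH:8]=[CH:1]/C(C)=O`, a chain of four carbons running C1, C8, C2, C6, with its double bonds at C1-C8 and C2-C6. The heterodienophile is `C=C[CH:3]=[O:7]`, and its reacting double bond is C3-O7, the carbonyl group of an aldehyde.

What sits at the reacting atoms? C1 carries an acetyl group and C6 is a methylene end. C3 carries a vinyl group, and O7 carries no group at all.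

What stands on the right? One molecule, `C=C[C@@H:3]1[O:7][CH2:6][CH:2]=[CH:8][C@H:1]1C(C)=O`, with a six-membered ring that holds one oxygen, O7. The acetyl and vinyl groups stand on neighbouring ring atoms, C1 and C3, and each of these two carbons is a stereocentre in the product as drawn.

Which bonds are gone? No link between two atoms is gone on the product side. C1-C8, C2-C6 and C3-O7 each drop to a single bond, and C8-C2 rises to a double bond.

What shape does the transition state take? The reacting atoms form a ring of six atoms, exo with vinyl as the reference group and s-cis at the carbonyl group on C1.

The class is one in which two molecules become one; geometries, harmonic frequencies and energies are all computed at B3LYP-D3(BJ)/def2-SVP in the gas phase; both reaction energies are differences between the separate, relaxed molecules of the two sides, product side less reactant side.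

In electronic energy the reaction energy is -17.6 kcal/mol, with zero-point energy -12.8 kcal/mol: this step's correction comes to +4.8 kcal/mol.

Zero-point energy is what vibrations hold even at absolute zero; one molecule made from two has more vibrations than the two had together.

Leaving the class aside and counting all 22,029 computed steps in which two molecules become one, none larger than 28 non-hydrogen atoms, around a median of +4.5 kcal/mol, four in five of the corrections lie from +3.4 kcal/mol to +5.6 kcal/mol; without a class to go by, the estimate is the electronic reaction energy plus 4.5 kcal/mol, give or take 1.1 kcal/mol. That count is mostly of cycloadditions, though, and a whole class of any kind can lie outside its margin.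

Narrowed to this class (648 counted steps) the median correction is +5.0 kcal/mol and four in five fall between +3.4 kcal/mol and +5.7 kcal/mol; this step's own correction lies inside that range.

The class's rule gives a further step's reaction energy with zero-point energy as its electronic reaction energy plus 5.0 kcal/mol, give or take 1.6 kcal/mol, as far as that range reaches from the median; such a margin covers the correction alone and says nothing of how accurate either reaction energy is.

Here the rule by the count of molecules yields -13.1 kcal/mol and the calculation -12.8 kcal/mol: a gap of 0.3 kcal/mol, inside that rule's margin of 1.1 kcal/mol.

By the class's rule the estimate is -17.6 kcal/mol plus 5.0 kcal/mol, or -12.6 kcal/mol: a gap of 0.2 kcal/mol to the computed -12.8 kcal/mol, inside that rule's margin of 1.6 kcal/mol; the nearer estimate is the class's.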